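The bonds to be made and broken are read from the two sides of `C[SiH:9](C)[C:2](c1cccnc1)=[O:7]>>C[SiH:9](C)[O:7][C:2]c1cccnc1`: Si9-O7 is new on the right, and Si9-C2 is gone. As drawn, from left to right, this step is a 1,2-shift of silicon from carbon to oxygen in an acylsilane.

On the left stands a neutral ketone-type carbonyl compound in which C2 is double-bonded to O7. C2 has two further partners, the silicon atom Si9 and a carbon of a pyridine ring. The ring is six-membered, with its nitrogen meta to the point of attachment. Si9 bears two methyl groups and one hydrogen atom, and its fourth bond on this side runs to C2. O7 has C2 as its one partner here.

On the right stands a neutral carbene. C2 has two bonds as drawn, one to O7 and one to the ring carbon, and it carries no hydrogen atom. Si9 passes from C2 to O7, and its fourth bond on this side runs to O7. O7 has two partners here, C2 and Si9, and it links them as the oxygen of a silyl ether. C2-O7 drops to a single bond. Neither side carries a formal charge as drawn.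

The two levels differ in how the energy is computed, not in the structures: the geometries are those of B3LYP-D3(BJ)/def2-SVP; electronic energies in the gas phase are used throughout; reaction energies are differences between the reactant and the product, each at its lowest located minimum. The reaction energy of this step is 30.8 kcal/mol at B3LYP-D3(BJ)/def2-SVP, 27.2 kcal/mol at B3LYP-D3(BJ)/def2-TZVP: the reaction energy shifts by -3.6 kcal/mol. Within the class, over 105 counted steps, the shift has a median of -3.7 kcal/mol, eight of ten from -4.2 kcal/mol to -3.3 kcal/mol; among those counted, this step lies inside that span. As to a further step of the class, take 3.7 kcal/mol off the value at B3LYP-D3(BJ)/def2-SVP, and the result estimates that step's reaction energy at B3LYP-D3(BJ)/def2-TZVP, with a margin of 0.5 kcal/mol, that span's farthest reach from its median; what the margin covers is the shift's spread among the counted steps, not the error of either level. Applied to this step, the rule turns 30.8 kcal/mol into 27.1 kcal/mol (less 3.7 kcal/mol), where B3LYP-D3(BJ)/def2-TZVP gives 27.2 kcal/mol, 0.1 kcal/mol away, inside the margin.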